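`C[C:9]1=[CH:2][CH2:3][S:10](=O)(=O)[CH2:5][CH:7]=[C:6]1C(=O)C(F)(F)F`

We begin with the groups around the reacting atoms. S10 carries two oxygens and sits between the methylene carbons C3 and C5. C2 stands next to C3, C7 stands next to C5, and C9 and C6 close the chain between them. C9 bears a methyl group and C6 bears a trifluoroacetyl group. The ring has seven atoms.

Let us put the whole step on the board: `C[C:9]1=[CH:2][CH2:3][S:10](=O)(=O)[CH2:5][CH:7]=[C:6]1C(=O)C(F)(F)F>>C/[C:9]([CH:2]=[CH2:3])=[C:6](\C(=O)C(F)(F)F)[CH:7]=[CH2:5].O=[S:10]=O`.

Reading across the arrow, C3-S10 and C5-S10 break, and S10 departs with both of its oxygens. In the drawing, C2-C9 and C6-C7 each drop to a single bond, while C3-C2, C7-C5 and C9-C6 each rise to a double bond.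

The step drawn here, read from left to right, is a cheletropic loss of sulfur dioxide from a 2,7-dihydrothiepine 1,1-dioxide to a hexa-1,3,5-triene whose middle double bond is cis along the chain.

In the triene that forms, the chain runs cis through the middle double bond, so the two other groups on that bond, one of them a methyl group, stand cis to each other; whether the bond is labelled E or Z depends only on the priority ranks of its groups.

What would we look for from the structures alone? The forecaster reasoned that the two ring double bonds and the conjugation gained in the triene should ease the loss of the sulfur fragment. It reasoned that the methyl group on C9 and the trifluoroacetyl group on C6 should help further, so it expected a barrier well below that of unactivated cases. The forecaster expected C5-S10 to lead and C3-S10 to follow. It reasoned that negative character on C5 would spread through C7 toward C6 and the trifluoroacetyl carbonyl, which should be a better acceptor than the side at C9. Both bonds should be under way at one saddle point, so the forecaster expected a path with no intermediate. The forecaster reasoned that the gain in conjugation would have to be paid for by partial loss of two strong bonds, so it expected a central transition state.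

Now we walk the path, and what follows is electronic energy at B3LYP-D3(BJ)/def2-SVP in the gas phase wherever nothing else is named, with each barrier counted from the minimum at the reactant end of the path. Bond orders are Wiberg bond orders in the IAO basis.

For C3-S10 and C5-S10, at 25% of the stretch of the path in which the bonds change the electronic energy at B3LYP-D3(BJ)/def2-SVP in the gas phase is 15.8 kcal/mol above the minimum at the reactant end of the path, with C3-S10 at 2.18 Å (bond order 0.48), C5-S10 at 2.05 Å (0.55).

Where does the transition state lie? The transition state lies at 50% of the stretch of the path in which the bonds change.

How far have C3-S10 and C5-S10 changed at that point? The blind forecast that the transition state would be central does not hold: the two breaking bonds have made 69% of their change in bond order at the transition state, on average: by that measure (under 40% early, over 60% late) it is late; where it lies on the way, in per cent of the stretch, is another measure.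

The climb comes out as a 39.5 kcal/mol barrier in electronic energy above the minimum at the reactant end of the path at ωB97M-V/def2-TZVP//B3LYP-D3(BJ)/def2-SVP in the gas phase. The calculation also gives a 22.4 kcal/mol barrier in electronic energy above the minimum at the reactant end of the path at B3LYP-D3(BJ)/def2-SVP in the gas phase. The blind forecast of 26.0 kcal/mol for the barrier in electronic energy above the minimum at the reactant end of the path at B3LYP-D3(BJ)/def2-SVP in the gas phase came out 3.6 kcal/mol too high.

And the shape of the path? The blind forecast that the path would run in one stage holds: the path has a single stage.

What about the sequence of the two breaking bonds? C3-S10 is half changed at 34% of the stretch of the path in which the bonds change, and C5-S10 is half changed at 41% of that stretch. The blind forecast that C5-S10 would change before C3-S10 along the path has the numbers leaning against it: they put C3-S10 ahead, though not by enough on every measure for a firm call.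

We return to C3-S10 and C5-S10, and at 100% of the stretch of the path in which the bonds change the electronic energy at B3LYP-D3(BJ)/def2-SVP in the gas phase is 19.1 kcal/mol above the minimum at the reactant end of the path, with C3-S10 at 2.97 Å (bond order 0.03), C5-S10 at 2.80 Å (0.07).

At 100% of that stretch the path is not yet at its end: the energy there lies 3.4 kcal/mol above the minimum at the product end of the path.

The step as a whole has a reaction energy of 15.7 kcal/mol in electronic energy between the minima at the two ends of the path at B3LYP-D3(BJ)/def2-SVP in the gas phase. Oxidised sulfur needs a larger basis than def2-SVP. This step's reaction energy is better taken from ωB97M-V/def2-TZVP, which on the same geometries gives +25.0 kcal/mol.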